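We start at the reactant end of the path, with both partners on the board and every bond as drawn. Here is the step, left to right: `CC[C:6]#[N+:9][CH2-:7].C[C:1]#[CH:4]>>CC[C:6]1=[N:9][CH2:7][CH:4]=[C:1]1C`. As drawn, from left to right, this step is a 1,3-dipolar cycloaddition of a nitrile ylide to an alkyne.

Take the left partner first. In `CC[C:6]#[N+:9][CH2-:7]` an ethyl group is bonded to C6, C6 is tied to N9 by a triple bond, and N9 carries C7, a methylene end. The positive formal charge stands on N9 and the negative one on C7. The chain of C6, N9 and C7 has three atoms, so C6 and C7 are its two ends. The other partner, `C[C:1]#[CH:4]`, has three carbons: a methyl group on C1, a triple bond between C1 and C4, and one hydrogen on C4.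

Now the right side, `CC[C:6]1=[N:9][CH2:7][CH:4]=[C:1]1C`. The product as drawn has a five-membered ring. C6 is joined to C1 and C7 is joined to C4, so two bonds form, C6-C1 and C7-C4. The ethyl group stays on C6, the methyl group stays on C1, and C7 is now a methylene group between N9 and C4. C1-C4 and C6-N9 are each drawn triple on the left and double on the right. Both formal charges are gone from the drawing.

We want to see how the path runs between these two drawings, and we fix our terms now. The level is B3LYP-D3(BJ)/def2-SVP in the gas phase, the energies are given in electronic energy and a barrier is counted from the complex of the two partners, unless something else is named. Bond orders are Wiberg bond orders in the IAO basis and charges are IAO charges.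

Let us put our eye on C6-C1 and C7-C4 on the way up: 26% into the stretch of the path in which the bonds change, the electronic energy at B3LYP-D3(BJ)/def2-SVP in the gas phase stands at 12.0 kcal/mol above the complex of the two partners; C6-C1 is 2.47 Å long (bond order 0.19), C7-C4 is 2.50 Å long (0.20).

Where does the transition state lie? 27% of the stretch of the path in which the bonds change lies before the transition state. How far have the bond changes come there? Judged by how far the bond changes have come at the transition state, 20% on average (under 40% early, over 60% late), the transition state is early; the per cent of the stretch says where it lies on the way, which is another measure. How high does the energy stand at that saddle point? The calculation gives a barrier of 12.1 kcal/mol above the complex of the two partners, in electronic energy at B3LYP-D3(BJ)/def2-SVP in the gas phase. Beside it we set a barrier of 13.2 kcal/mol above the complex of the two partners, in electronic energy at ωB97M-V/def2-TZVP//B3LYP-D3(BJ)/def2-SVP in the gas phase. The path runs in one stage.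

On the other side of the saddle point we read C6-C1 and C7-C4 again: 98% into the stretch of the path in which the bonds change, the electronic energy at B3LYP-D3(BJ)/def2-SVP in the gas phase stands at 71.3 kcal/mol below the complex of the two partners; C6-C1 is 1.68 Å long (bond order 0.97), C7-C4 is 1.55 Å long (1.00).

At 98% of that stretch the path is not yet at its end: the energy there lies 16.2 kcal/mol above the minimum at the product end of the path. The computed step carries a reaction energy of -87.5 kcal/mol between the minima at the two ends of the path, in electronic energy at B3LYP-D3(BJ)/def2-SVP in the gas phase.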